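What happens along the path of `COC[N:5]=[N+:8]=[N-:2].c1coc([C:4]#[CH:3])c1>>COC[n:5]1[n:8][n:2][cH:3][c:4]1-c1ccco1`, and where and how high is its transition state?

Two new bonds have to be made, N5-C4 and N2-C3, and the drawing shows no bond that breaks outright. N5 is the azide nitrogen that carries the methoxymethyl group, N8 is the central nitrogen with the formal positive charge, and N2 is the terminal nitrogen with the formal negative charge. C4 is the alkyne carbon that carries the furan ring, and C3 is the terminal alkyne carbon with its hydrogen. The labels fix which atoms meet: N5 meets C4, and N2 meets C3. The chain N5-N8-N2 and the pair C4 and C3 thus close into one five-membered ring, with N5, N8, N2, C3 and C4 as its members. The methoxymethyl group and the furan ring end up on neighbouring ring atoms, N5 and C4, and C3 keeps its hydrogen. In the reactants, N5-N8 and N8-N2 are drawn as the links of the azide chain, and C4-C3 is drawn as a triple bond. In the product these bonds stand in the ring. Every bond inside the methoxymethyl group and the furan ring is drawn alike on both sides.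

The step drawn here, read from left to right, is a 1,3-dipolar cycloaddition of an azide to an alkyne.

Unless something else is named, an energy here is an electronic energy at B3LYP-D3(BJ)/def2-SVP in the gas phase and a barrier is counted from the complex of the two partners. Charges are IAO charges and bond orders are Wiberg bond orders in the IAO basis.

How far apart do N5 and C4 stand at a point on the way up, how far N2 and C3, and at what energy? 24% of the way along the stretch of the path in which the bonds change, the electronic energy at B3LYP-D3(BJ)/def2-SVP in the gas phase lies 16.1 kcal/mol above the complex of the two partners; N5-C4 measures 2.29 Å (bond order 0.19), N2-C3 measures 2.21 Å (0.23).

Where on the path does the transition state lie? The transition state comes at 31% of the stretch of the path in which the bonds change.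

How high does it stand? The calculation gives a barrier that comes to 16.8 kcal/mol above the complex of the two partners, in electronic energy at B3LYP-D3(BJ)/def2-SVP in the gas phase. Beside it stands a barrier that comes to 21.1 kcal/mol above the complex of the two partners, in electronic energy at ωB97M-V/def2-TZVP//B3LYP-D3(BJ)/def2-SVP in the gas phase.

How far have the bond changes come at that saddle point? Judged by how far the bond changes have come at the transition state, 22% on average (under 40% early, over 60% late), the transition state is early; the per cent of the stretch says where it lies on the way, which is another measure. In the calculation, the path has a single stage.

Where do N5-C4 and N2-C3 stand further on, past the transition state? 51% of the way along the stretch of the path in which the bonds change, the electronic energy at B3LYP-D3(BJ)/def2-SVP in the gas phase lies 9.8 kcal/mol above the complex of the two partners; N5-C4 measures 2.04 Å (bond order 0.51), N2-C3 measures 1.86 Å (0.66).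

The point at 51% of that stretch is not the path's end: its energy stands 78.1 kcal/mol above the minimum at the product end of the path. The step as a whole comes out with a reaction energy that comes to -68.3 kcal/mol between the minima at the two ends of the path, in electronic energy at B3LYP-D3(BJ)/def2-SVP in the gas phase.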